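At the reactant end of the path, before any bond has started to change, there are two molecules, and no bond joins them. With labels on the reacting atoms, the reaction is `CC(=O)[C:2]#[N+:8][O-:5].C[C:7](CO)=[CH2:9]>>CC(=O)[C:2]1=[N:8][O:5][C@@:7](C)(CO)[CH2:9]1`.

The step drawn here, read from left to right, is a 1,3-dipolar cycloaddition of a nitrile oxide to an alkene.

What does the nitrile oxide bring to the step? Its reacting part is a chain of three atoms: C2, N8 and O5. A triple bond joins C2 to N8, and a single bond joins N8 to O5. N8 carries a formal positive charge and O5 a formal negative charge. On its other side C2 bears an acetyl group, so a carbonyl group stands directly next to this reacting carbon.

What does the alkene bring? Its double bond joins C7 and C9. C9 is a methylene end with two hydrogens. C7 has no hydrogen: it bears a methyl group and a hydroxymethyl group. The hydroxyl oxygen of that group stands one carbon away from C7 and is not one of the reacting atoms.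

Which new bonds appear? Two bonds form. C2-C9 joins the carbon end of the nitrile oxide to the methylene end of the alkene. O5-C7 joins the oxygen end to the alkene carbon that bears the two groups.

What becomes of the bonds already present? No bond breaks. C9-C7 drops to a single bond. C2-N8 is drawn as a triple bond in the reactant and as a double bond in the product, and the drawn product has no formal charges on N8 and O5. N8-O5 is drawn as a single bond on both sides.

What does the product look like? It holds a five-membered ring, running through C2, N8, O5, C7 and C9. The acetyl group stays on C2, outside the ring. C9 keeps its two hydrogens and stands between C2 and C7. C7 now has four different neighbours, namely O5, C9, the methyl group and the hydroxymethyl group, and the product is drawn with one configuration at this centre.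

What shape does the path pass through? At the saddle point the reacting atoms form a ring of five atoms.

How far a bond has come means the share that it has made of its change in Wiberg bond order between the path's two ends; energies are electronic, at B3LYP-D3(BJ)/def2-SVP, in the gas phase, counted from the complex of the two partners. This step's barrier is 9.6 kcal/mol and its reaction energy -43.1 kcal/mol. At the saddle point C2-C9 measures 2.16 Å (bond order 0.28) and O5-C7 measures 2.87 Å (bond order 0.11). 20%: so far, on the mean, the two forming bonds have come at the saddle point; over 1,461 steps of the class, computed alike, the median is 26%, and the middle eight tenths run from 21% to 31%: this step lies at the lower edge of that span. Halved at the median of their reaction energies, -34.6 kcal/mol, these steps show a median of 24% at the saddle points of the more downhill half and of 29% in the other half: in this class the bonds have come less far at the saddle points of the more downhill steps; this step is of the more downhill half. Over 87 classes computed alike the classes' saddle points lie at a median of 27% in the most downhill third of the classes, by their median reaction energies (-107.9 kcal/mol to -31.5 kcal/mol), of 39% in the middle third and of 51% in the third at the uphill end (-9.5 kcal/mol to +39.7 kcal/mol); this step's class, at -34.6 kcal/mol, stands in the first third; for related steps textbooks know this direction, the more downhill the earlier the saddle point, as the Hammond postulate. For steps of this kind the more reliable ωB97M-V/def2-TZVP puts the reaction energy about 10 kcal/mol lower than B3LYP-D3(BJ)/def2-SVP does, which would make it about -53 kcal/mol for this step. At ωB97M-V/def2-TZVP the median reaction energy for this step's class would be about -45 kcal/mol in place of -34.6 kcal/mol.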